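`CC(=O)[N-:5][N+:4](C)=[CH2:6].CC[C:1]#[CH:8]`

The bonds to be made are C6-C8 and N5-C1, and their atoms carry these labels in `CC(=O)[N-:5][N+:4](C)=[CH2:6].CC[C:1]#[CH:8]>>CC[C:1]1=[CH:8][CH2:6][N:4](C)[N:5]1C(C)=O`. The step drawn here, read from left to right, is a 1,3-dipolar cycloaddition of an azomethine imine to an alkyne. On the left stands `CC(=O)[N-:5][N+:4](C)=[CH2:6]`, an open-chain molecule with no net charge that bears formal charges on two adjacent nitrogen atoms: N4 is positive and N5 is negative. N5 carries an acetyl group. A methyl group sits on N4, and a double bond links N4 to C6, a methylene carbon with two hydrogens. Beside it stands `CC[C:1]#[CH:8]`, a terminal alkyne. Its C8 carries the terminal hydrogen, and its C1 carries an ethyl group. On the right stands `CC[C:1]1=[CH:8][CH2:6][N:4](C)[N:5]1C(C)=O`, one uncharged molecule built on a five-membered ring with two adjacent nitrogen atoms. No drawn bond is cut through; the old bonds that change only lose order. C6-N4 drops to a single bond, and the formal charges on N4 and N5 are gone. C8-C1 drops to a double bond, which stands in the new ring. The ends pair up in one way: the methylene carbon C6 goes to the hydrogen-bearing alkyne carbon C8, and the acetylated nitrogen N5 goes to the ethyl-bearing alkyne carbon C1. The geometries, the harmonic frequencies and the energies all come from one level, B3LYP-D3(BJ)/def2-SVP in the gas phase; for both reaction energies the reactant side's energy is taken off the product side's: a difference between the separate, relaxed molecules of the two sides; the class is one in which two molecules become one; each species counts as an ideal gas at 1 atm, 298.15 K. For this step the calculation gives a reaction energy of -64.7 kcal/mol in electronic energy and of -46.6 kcal/mol in free energy: its correction is +18.1 kcal/mol. Two molecules end as one, so free motion has turned into vibration: the entropy term alone comes to +14.8 kcal/mol; beside the entropy term stands +3.3 kcal/mol of zero-point energy and thermal enthalpy. Over all 22,021 computed steps in which two molecules become one, whatever their class, none larger than 28 non-hydrogen atoms, the correction has a median of +18.1 kcal/mol, and four in five lie between +16.1 kcal/mol and +19.7 kcal/mol; where no class is known, add 18.1 kcal/mol to the electronic reaction energy and keep a margin of 2.0 kcal/mol. That count is mostly of cycloadditions, though, and a whole class of any kind can lie outside its margin, often at about 15 kcal/mol. Within the class, over 137 counted steps, the correction has its median at +18.1 kcal/mol; +16.6 kcal/mol to +19.4 kcal/mol holds four of five; this step lies inside that range. The finer rule puts the reaction energy in free energy of a further step of the class at its electronic reaction energy plus 18.1 kcal/mol, margin 1.5 kcal/mol, as far as that range reaches from the median; both margins are on the correction between the two kinds of energy, neither on the level's own error. For this step the coarser estimate, -46.6 kcal/mol, meets the computed value to the tenth. With the class's median, -64.7 kcal/mol plus 18.1 kcal/mol, the estimate for this step, -46.6 kcal/mol, meets the computed value to the tenth; here the two rules come equally near.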